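Which bonds change, and between which atoms, in the step `CC[C:3]1(CC)[CH2:8][C:2](=O)[CH2:9]1>>CC[C:3](CC)=[CH2:9].O=[C:2]=[CH2:8]`? C8-C3 and C9-C2 are the two bonds that break, and no new link joins atoms that were apart. The step drawn here, read from left to right, is a [2+2] cycloreversion of a cyclobutanone to a ketene and an alkene. The reactant `CC[C:3]1(CC)[CH2:8][C:2](=O)[CH2:9]1` is a ketone with its carbonyl carbon in a four-membered ring of carbons. In that ring C2 carries the oxygen and stands between the methylene carbons C8 and C9, and both of these are bonded to C3, which bears two ethyl groups. Two separate molecules stand on the product side. In the alkene `[CH2:9]=[C:3](CC)CC`, C3-C9 rises to a double bond, with the two ethyl groups at C3 and two hydrogens at C9. In the ketene `[CH2:8]=[C:2]=O`, C8-C2 rises to a double bond, with two hydrogens at C8 and the oxygen at C2.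

The energies are electronic, in the gas phase; only the level of the energy changes: the geometries are those of B3LYP-D3(BJ)/def2-SVP; by reaction energy is meant the difference between the separate, relaxed molecules of the two sides. At B3LYP-D3(BJ)/def2-SVP this step's reaction energy is 26.3 kcal/mol; at B3LYP-D3(BJ)/def2-TZVP it is 19.6 kcal/mol, a shift of -6.7 kcal/mol. Over 53 counted steps of this class, the median shift is -6.6 kcal/mol, with eight of ten between -7.3 kcal/mol and -6.1 kcal/mol; among those counted, this step lies inside that span. On a further step of the class, its reaction energy at B3LYP-D3(BJ)/def2-SVP less 6.6 kcal/mol stands for the one at B3LYP-D3(BJ)/def2-TZVP, allowing 0.7 kcal/mol, as far as that span reaches from the median; such a margin covers the move from one level to the other and says nothing of the error left at the second. On this step: 26.3 kcal/mol less 6.6 kcal/mol gives 19.7 kcal/mol, against 19.6 kcal/mol at B3LYP-D3(BJ)/def2-TZVP, 0.1 kcal/mol away, inside the margin. On the same geometries the more reliable ωB97M-V/def2-TZVP gives this step a reaction energy of +26.6 kcal/mol.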